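Take the drawn structures: `c1c2c([nH]n1)nc([N:9]([CH2:1]C)CC)nc2Nc1ccc(cc1)F.[O:8][N:6]1C(=O)c2c(C1=O)cccc2>>c1c(ccc(c1)Nc1nc([N:9]([CH:1]C)CC)nc2c1cn[nH]2)F.C1([N:6](C(c2ccccc12)=O)[OH:8])=O`. The drawing shows a hydrogen atom transfer to the phthalimide N-oxyl radical. What can be read off before any calculation? In the substrate, N9 bears two ethyl groups and the ring system; C1 is the methylene carbon of one ethyl group, and H1 is one of its hydrogens. In the phthalimide oxyl, O8 sits on the imide nitrogen N6 and carries the unpaired electron. In the products, the former H1 sits on O8 and C1 carries the unpaired electron. The bond C1-H1 breaks and H1-O8 forms.

What could be said from this alone? The forecaster was given the drawings, the bonds that change, the method and the questions, and no number. The forecaster reasoned that the imide carbonyl groups would make the oxyl a reactive, electrophilic abstractor. It reasoned that the nitrogen lone pair would weaken the breaking bond by stabilising the developing radical. It thought that sharing this lone pair with the electron-poor ring would reduce the help. Charge donated toward the oxyl was thought to help as well. The forecaster expected a transition state near the midpoint of the transfer. It reasoned that a carbon-hydrogen bond would normally be longer than an oxygen-hydrogen bond, so C1-H1 should be the longer of the two there. The forecaster assumed that attraction between the imide and the substrate would stabilise the pair. It reasoned that part of this stabilisation would be lost at the abstraction geometry, which would raise the barrier. It assumed that the intrinsic barrier of abstractions from activated carbon-hydrogen bonds would supply the remaining height.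

What has to be known now? How far has the breaking bond stretched? The calculation sets C1-H1 at 1.09 Å at the reactant end of the path beside C1-H1 of length 1.27 Å at the transition state. The guess of 1.30 Å for C1-H1 came out 0.03 Å too long.

And the new bond? The optimised structures give H1-O8 at 0.99 Å at the path's product end and H1-O8 at 1.31 Å in the transition structure. The guess of 1.21 Å for H1-O8 proved 0.10 Å too short.

Do the bonds beside the transfer register anything? For the bond at C1, the computed lengths are C1-N9 at 1.46 Å at the start of the path, C1-N9 at 1.40 Å in the transition structure and C1-N9 at 1.38 Å at the path's product end. For the bond at O8, the calculation gives an N6-O8 length of 1.25 Å at the start of the path, N6-O8 at 1.32 Å in the transition state and N6-O8 at 1.36 Å at the product end of the path.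

That leaves the energy, and its terms must be fixed before any figure means anything: barriers are counted from the partners' complex, in gas-phase electronic energy. The source of structures and energies is a neural network potential, OrbMol v2. The potential was built to copy ωB97M-V/def2-TZVPD. The electronic energies were corrected by a small network trained on similar steps at the potential's target DFT level. What does the step cost overall? It comes with an 8.8 kcal/mol reaction energy, between the path's two minima, the products staying together as one complex. And how high is the climb? The computed step has a 20.0 kcal/mol barrier. The blind forecast of 9.0 kcal/mol for the barrier lay 11.0 kcal/mol too low. Just one starting arrangement and conformer of the partners was followed. Zero-point energy is left out of the electronic energies, and a hydrogen moves in this step.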